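Six atoms close the ring at the saddle point of this step, and all but the moving hydrogen carry their labels in the reaction as drawn: `N[CH:2]=[O:8].CN(C)[CH:6]([CH3:3])[CH3:9]>>CN(C)[CH:6]=[CH2:9].N[CH:2]([OH:8])[CH3:3]`. Going round that ring from the carbonyl carbon: C2, C3, C6, C9, H9, O8.

Reading the two sides against each other, for later: the methyl carbon C3 is bonded to C6 in `[CH3:3][CH:6]([CH3:9])N(C)C` and to C2 in `[CH3:3][CH:2](N)[OH:8]`. H9 is bonded to C9 on the left and to O8 on the right. So C2-C3 forms and O8-H9 forms, while C3-C6 breaks and H9-C9 breaks. C6-C9 rises to a double bond, which leaves `C=CN(C)C` from the amine, and C2-O8 drops to a single bond, which turns `NC=O` into `CC(N)O`. All of this happens in the same step.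

The saddle point and the minima on both sides were optimised at B3LYP-D3(BJ)/def2-SVP in the gas phase. B3LYP/def2-SVP, M06-2X/def2-TZVP and ωB97M-V/def2-TZVP enter as single points on those geometries.

Things to pin down: how high is the step at the geometry's own level? What does each single-point level give for this saddle point? What happens to the reaction energy from level to level? And which way, and by how much, does each level stand off from the geometry's own?

Barriers are counted from the separated molecules; unless something else is named they are given in electronic energy, in the gas phase, at B3LYP-D3(BJ)/def2-SVP. The step itself comes out with a barrier of 72.8 kcal/mol in electronic energy above the separated molecules at B3LYP-D3(BJ)/def2-SVP in the gas phase. Next on my list, the calculation has a barrier of 79.3 kcal/mol in electronic energy above the separated molecules at B3LYP/def2-SVP//B3LYP-D3(BJ)/def2-SVP in the gas phase. After that entry stands a barrier of 78.5 kcal/mol in electronic energy above the separated molecules at M06-2X/def2-TZVP//B3LYP-D3(BJ)/def2-SVP in the gas phase. The list closes with a barrier of 79.7 kcal/mol in electronic energy above the separated molecules at ωB97M-V/def2-TZVP//B3LYP-D3(BJ)/def2-SVP in the gas phase.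

Now the drawn products against the drawn reactants, in the same order. The step opens this list with a 21.6 kcal/mol reaction energy in electronic energy between the separate, relaxed molecules of the two sides at B3LYP-D3(BJ)/def2-SVP in the gas phase. Next comes a 20.2 kcal/mol reaction energy in electronic energy between the separate, relaxed molecules of the two sides at B3LYP/def2-SVP//B3LYP-D3(BJ)/def2-SVP in the gas phase. Then I have a 17.8 kcal/mol reaction energy in electronic energy between the separate, relaxed molecules of the two sides at M06-2X/def2-TZVP//B3LYP-D3(BJ)/def2-SVP in the gas phase. The closing entry is a 19.8 kcal/mol reaction energy in electronic energy between the separate, relaxed molecules of the two sides at ωB97M-V/def2-TZVP//B3LYP-D3(BJ)/def2-SVP in the gas phase.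

Now the shifts on the barrier, again in the same order, with the dispersion term at the head. At B3LYP-D3(BJ)/def2-SVP, in electronic energy, the D3(BJ) dispersion term lowers the barrier, counted from the separated molecules, by 6.5 kcal/mol. For the next level on my list, set against B3LYP-D3(BJ)/def2-SVP, M06-2X/def2-TZVP//B3LYP-D3(BJ)/def2-SVP raises the barrier, counted from the separated molecules, by 5.8 kcal/mol, both in electronic energy in the gas phase. And for the closing one, set against B3LYP-D3(BJ)/def2-SVP, ωB97M-V/def2-TZVP//B3LYP-D3(BJ)/def2-SVP raises the barrier, counted from the separated molecules, by 6.9 kcal/mol, both in electronic energy in the gas phase.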